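What has to happen to the bonds in `c1ccc([C:4]([CH:9]=[C:7]=[O:6])=[O:5])cc1.CS[C:1]#[CH:3]>>CS[c:1]1[c:7](=[O:6])[cH:9][c:4](-c2ccccc2)[o:5][cH:3]1`, and what does the calculation give for its barrier?

The step drawn here, read from left to right, is a [4+2] cycloaddition of an alpha-oxoketene with an alkyne to a 4H-pyran-4-one.

Two bonds have to be made: O5-C3 and C7-C1. Neither is present in the reactants, and no bond is cut outright; every other bond that changes stays between the same two atoms.

Look at the ketene. A phenyl ring carries C4, and C4 bears O5 as a carbonyl oxygen. C4 is joined by a single bond to C9, a carbon with one hydrogen. C9 is doubly bonded to C7, and C7 is doubly bonded to O6. That gives a chain of four heavy atoms, O5, C4, C9 and C7, and its two ends are the atoms that take up the new bonds.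

The alkyne has two carbons joined by a triple bond. C1 bears a sulfur atom, and that sulfur bears a methyl group; C3 bears a hydrogen. The pairing as drawn links the sulfur-bearing carbon C1 to the ketene carbon C7, and the hydrogen-bearing carbon C3 to the oxygen O5.

Now the bonds between atoms that are already joined. O5-C4 drops to a single bond. C4-C9 rises to a double bond. C9-C7 drops to a single bond. C3-C1 drops from a triple to a double bond. O6 is drawn doubly bonded to C7 on both sides of the arrow.

The product has a new six-membered ring of O5, C3, C1, C7, C9 and C4. O5 now links C4 and C3 as the ring oxygen, C7 is the ring ketone carbon, C1 bears the sulfur with its methyl group, and C4 bears the phenyl ring.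

In this class two molecules meet at the saddle point; level, geometries and harmonic frequencies: B3LYP-D3(BJ)/def2-SVP, gas phase; both barriers count from the separated molecules.

Zero-point energy is what a molecule's vibrations keep at absolute zero; a barrier takes in its change from starting point to saddle point.

This reaction's barrier: 14.6 kcal/mol in electronic energy, 15.8 kcal/mol with zero-point energy; the correction is +1.2 kcal/mol.

Over 239 counted reactions of the class: a median of +1.0 kcal/mol, +0.7 kcal/mol to +1.3 kcal/mol for four in five.

A margin of 0.3 kcal/mol around the electronic barrier plus 1.0 kcal/mol took in at least four in five of these reactions: keep it for a further reaction.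

14.6 kcal/mol plus 1.0 kcal/mol makes 15.6 kcal/mol; computed: 15.8 kcal/mol; the gap, 0.2 kcal/mol, lies inside the margin. With the geometries unchanged, a better level, ωB97M-V/def2-TZVP, gives this step an electronic barrier of 23.2 kcal/mol.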